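What sits on the reacting atoms? The drawing settles that before any energy is needed: `CC[C:7]#[N+:5][O-:3].C/[CH:2]=[CH:8]/C(F)(F)F>>CC[C:7]1=[N:5][O:3][C@H:2](C)[C@H:8]1C(F)(F)F`. An ethyl group sits on C7, one end of the chain of C7, N5 and O3, and the drawing puts a formal negative charge on O3 and a formal positive charge on N5. On the alkene, C2 bears a methyl group and C8 bears a trifluoromethyl group, and the two groups are trans across C8-C2. As drawn, from left to right, this step is a 1,3-dipolar cycloaddition of a nitrile oxide to an alkene. C7-C8 and O3-C2 form, so the product holds a ring of five atoms, and C8-C2 drops to a single bond while C7-N5 drops from a triple to a double bond.

What can be argued from these structures alone? The forecaster reasoned that the trifluoromethyl group would lower the frontier orbitals of the alkene and help the interaction with the nitrile oxide. The forecaster thought that the same group would also cost something at a forming bond. It reasoned that a trans alkene substituted at both ends would be less reactive than a terminal one. The ethyl group should be small and only mildly donating. The forecaster expected these effects to roughly offset, with a barrier somewhat above that of a simple nitrile oxide adding to an unsubstituted alkene. The forecaster expected a strongly downhill step because the nitrile oxide was a high-energy species. The forecaster judged that the trifluoromethyl group would do little to undermine this.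

Those are arguments, and a height has to be pinned down. Which energy, and measured from where? Unless the sentence names something else, read every energy as electronic energy at ωB97M-V/def2-TZVP on geometries from B3LYP-D3(BJ)/def2-SVP in the gas phase and every barrier as measured from the separated molecules. The saddle point has a barrier of 11.9 kcal/mol in electronic energy above the separated molecules at ωB97M-V/def2-TZVP//B3LYP-D3(BJ)/def2-SVP in the gas phase. The blind forecast of 14.0 kcal/mol for the barrier in electronic energy above the separated molecules at ωB97M-V/def2-TZVP//B3LYP-D3(BJ)/def2-SVP in the gas phase came out 2.1 kcal/mol too high.

Does that figure depend on the zero? The same saddle point also has a barrier of 18.0 kcal/mol in electronic energy above the complex of the two partners at ωB97M-V/def2-TZVP//B3LYP-D3(BJ)/def2-SVP in the gas phase. How far apart do the two zeros lie with the method that made the geometries? Counted from the complex of the two partners the barrier in electronic energy at B3LYP-D3(BJ)/def2-SVP in the gas phase is 8.4 kcal/mol higher than counted from the separated molecules. Keep basis-set superposition in mind: with a double-zeta basis, partners that sit close use each other's basis functions, so the complex and the saddle point both come out a few kcal/mol too low relative to the separated molecules.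

Next, does the height depend on the method? Hold the structures fixed and change the energy evaluation alone. Keeping the structures of the saddle point and of the minima on both sides as B3LYP-D3(BJ)/def2-SVP gave them, the barrier in electronic energy above the separated molecules in the gas phase is 7.0 kcal/mol at B3LYP-D3(BJ)/def2-SVP, 10.7 kcal/mol at ωB97X-D/def2-SVP, 14.8 kcal/mol at ωB97X-D/def2-TZVP and 11.9 kcal/mol at ωB97M-V/def2-TZVP. Each shift can also be stated against the method that made the geometries. Taken one at a time, with B3LYP-D3(BJ)/def2-SVP as the reference, ωB97X-D/def2-SVP//B3LYP-D3(BJ)/def2-SVP gives a barrier, counted from the separated molecules, that is 3.7 kcal/mol higher, in electronic energy in the gas phase. Likewise, with B3LYP-D3(BJ)/def2-SVP as the reference, ωB97X-D/def2-TZVP//B3LYP-D3(BJ)/def2-SVP gives a barrier, counted from the separated molecules, that is 7.8 kcal/mol higher, in electronic energy in the gas phase.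

What of the surroundings, which the count has left out so far? At B3LYP-D3(BJ)/def2-SVP, in electronic energy, a conductor-like polarizable continuum model of acetonitrile in place of the gas phase raises the barrier, counted from the separated molecules, by 2.6 kcal/mol. In the same solvent, at B3LYP-D3(BJ)/def2-SVP, in electronic energy, the SMD (solvation model based on density) continuum model of acetonitrile in place of the gas phase raises the barrier, counted from the separated molecules, by 2.5 kcal/mol. Changing solvent, at B3LYP-D3(BJ)/def2-SVP, in electronic energy, a conductor-like polarizable continuum model of toluene in place of the gas phase raises the barrier, counted from the separated molecules, by 1.4 kcal/mol. In that solvent too, at B3LYP-D3(BJ)/def2-SVP, in electronic energy, the SMD (solvation model based on density) continuum model of toluene in place of the gas phase raises the barrier, counted from the separated molecules, by 2.2 kcal/mol.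

One question remains: where does the step lead? The step has a reaction energy of -43.7 kcal/mol in electronic energy between the minima at the two ends of the path at ωB97M-V/def2-TZVP//B3LYP-D3(BJ)/def2-SVP in the gas phase. The same path shows a reaction energy of -36.6 kcal/mol in electronic energy between the minima at the two ends of the path at B3LYP-D3(BJ)/def2-SVP in the gas phase. The calculation finds a reaction energy of -49.8 kcal/mol in electronic energy between the separate, relaxed molecules of the two sides at ωB97M-V/def2-TZVP//B3LYP-D3(BJ)/def2-SVP in the gas phase. The blind forecast of -46.0 kcal/mol for the reaction energy in electronic energy between the separate, relaxed molecules of the two sides at ωB97M-V/def2-TZVP//B3LYP-D3(BJ)/def2-SVP in the gas phase came out 3.8 kcal/mol too high.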